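`C=[CH:2]/[C:8](N)=[C:5](/C)[O:6]C`

The bonds to be made and broken are those among the labelled atoms C2, O6, C5 and C8 in `C=[CH:2]/[C:8](N)=[C:5](/C)[O:6]C>>C=[CH:2][O:6]C.C[C:5]#[C:8]N`. The bonds that change in this step: a carbon-oxygen bond forms, a carbon-carbon bond breaks, a carbon-oxygen bond breaks and a carbon-carbon double bond becomes a triple bond; the members of its class, steps that start from one molecule, drawn from a public data set and recomputed here, share this pattern. Of a structure only the changing bonds, and which of them have an atom in common, decide on membership; 10 non-hydrogen atoms is the largest member's size.

The reactant is one open-chain molecule, a diene. C2 is the inner carbon of a vinyl group, with one hydrogen, and a single bond joins it to C8. C8 carries an amino group and is double-bonded to C5. C5 bears a methyl group and O6, and O6 carries a methyl group of its own. Neither C5 nor C8 has a hydrogen. C5-O6 breaks and C2-O6 forms. C8-C2 breaks, and the one molecule becomes two. C5-C8 rises to a triple bond. At the saddle point C2, O6, C5 and C8 stand in a ring of four atoms. One product is methyl vinyl ether, in which the new bond joins C2 to O6; the other is an alkyne, in which the new triple bond has the methyl group on C5 and the amino group on C8.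

B3LYP-D3(BJ)/def2-SVP, gas phase, for energies, geometries and harmonic frequencies alike; in this class one molecule passes through the saddle point, and both barriers count from the minimum at the reactant end of the path. The zero-point energy is the vibrational energy left at absolute zero; the saddle point's share less the starting point's is added to the electronic barrier. In electronic energy the barrier is 89.7 kcal/mol, with zero-point energy 86.5 kcal/mol: this step's correction comes to -3.2 kcal/mol. 78 steps of the class are counted: their median correction is -3.4 kcal/mol, and four of five run from -4.2 kcal/mol to -2.4 kcal/mol; this step's correction lies inside that range. On a further step of the class take 3.4 kcal/mol off the electronic barrier and keep a margin of 1.0 kcal/mol: that held in at least four of five counted steps. Here: 86.3 kcal/mol with the median correction, 86.5 kcal/mol by the calculation: 0.2 kcal/mol apart, inside the margin.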